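Start with what both paths share. They leave from the same two molecules, `CC[C:8]#[N+:2][CH2-:3]` and `C/[CH:5]=[CH:6]/C(F)(F)F`. The nitrogen molecule is a chain of C8, N2 and C3: C8 carries the ethyl group, N2 carries the formal plus charge, and C3 is a methylene end with the formal minus charge. The alkene has its double bond between C5 and C6, with the methyl group on C5 and the trifluoromethyl group on C6. Both ends of the chain, C8 and C3, have to bond to the alkene carbons, one each. On either path two carbon-carbon bonds form in one step, and C5-C6 drops to a single bond. Each product is a five-membered ring with a carbon-nitrogen double bond in it and the ethyl group on the ring carbon of that double bond.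

The two ends can meet the alkene in two ways, and that is the fork. Path 1 is `CC[C:8]#[N+:2][CH2-:3].C/[CH:5]=[CH:6]/C(F)(F)F>>CC[C:8]1=[N:2][CH2:3][C@@H:6](C(F)(F)F)[C@@H:5]1C`. Here C8-C5 forms and C3-C6 forms, and the methyl-bearing carbon ends up bonded to C8. Path 2 is `CC[C:8]#[N+:2][CH2-:3].C/[CH:5]=[CH:6]/C(F)(F)F>>CC[C:8]1=[N:2][CH2:3][C@H:5](C)[C@H:6]1C(F)(F)F`. Here C8-C6 forms and C3-C5 forms, and the trifluoromethyl-bearing carbon ends up bonded to C8. Same atoms, same ring size, opposite placement of the two substituents.

Open points for these notes. Where on each path does the transition state sit? How high is each barrier over the shared start? Do the charges on C5 and C6 at the transition state differ from one path to the other? And which of the two ring products lies lower?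

Bookkeeping for anything about bonds and charges: bond orders are Wiberg bond orders in the IAO basis and charges are IAO charges, at B3LYP-D3(BJ)/def2-SVP. Along the two paths, the transition state is early in both paths.

Now the heights. The level is ωB97M-V/def2-TZVP//B3LYP-D3(BJ)/def2-SVP in the gas phase, the energies are given in electronic energy and a barrier is counted from the separated molecules, unless something else is named. For the two transition states, the barrier in electronic energy above the separated molecules at ωB97M-V/def2-TZVP//B3LYP-D3(BJ)/def2-SVP in the gas phase on path 1, 2.5 kcal/mol, and that on path 2, 2.8 kcal/mol, are about the same. Written as a gap, the barrier in electronic energy above the separated molecules at ωB97M-V/def2-TZVP//B3LYP-D3(BJ)/def2-SVP in the gas phase of path 2 and that of path 1 lie 0.3 kcal/mol apart, which counts as about the same. For the fork itself, path 1 and path 2 lie too close to name a winner.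

Then the saddle points side by side, one question at a time. Do the forming bonds, or the atoms C8 and C3, tell the paths apart? The two paths are about the same in the mean share of their change in bond order that the two forming bonds have made, the charge on C8, the charge on C3 and the synchronicity, all at the transition state.

The drawn difference lies at the alkene carbons: path 1 joins C6 to C3, and path 2 joins C6 to C8. The charges on those two carbons are the next thing to read. Path 1 has -0.10 e on C5 at the transition state of path 1 and -0.26 e on C6. Path 2 has -0.13 e on C5 at the transition state of path 2 and -0.23 e on C6.

Which of the two new bonds has come further on path 2? C3-C5 and C8-C6 are about equally far along at the transition state of path 2.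

Each path ends at its ring. For the energy of the two rings, the reaction energy in electronic energy between the separate, relaxed molecules of the two sides at ωB97M-V/def2-TZVP//B3LYP-D3(BJ)/def2-SVP in the gas phase on path 1, -80.1 kcal/mol, is lower than that on path 2, -78.8 kcal/mol.

One more pair of barriers goes beside the first pair. The barrier in electronic energy above the separated molecules at B3LYP-D3(BJ)/def2-SVP in the gas phase on path 1, -0.5 kcal/mol, and that on path 2, -0.6 kcal/mol, are about the same.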